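`C=[CH:5][CH:8]=O.N/[CH:7]=[CH:1]\N`

Two carbon-carbon bonds have to be made and one has to be given up: C1-C8 forms, C7-C5 forms, and C8-C5 breaks. The partners are `C=[CH:5][CH:8]=O`, in which the vinyl carbon C5 is joined directly to the aldehyde carbon C8, and `N/[CH:7]=[CH:1]\N`, in which C7 and C1 are doubly bonded and each bears an amino group. In the product `C=[CH:5][CH:7](N)[CH:1](N)[CH:8]=O` the two amino-bearing carbons stand between C5 and C8, so the alkene unit has been inserted into the link that held the vinyl group to the aldehyde group. C7 is now attached to the vinyl carbon and C1 to the aldehyde carbon, and C1-C7 drops to a single bond. At the saddle point the reacting atoms C1, C7, C5 and C8 form a ring of four atoms.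

The saddle point and the minima on both sides of it were optimised at B3LYP-D3(BJ)/def2-SVP in the gas phase; each of the other levels is a single point on those structures. How high is the barrier for exchanging one carbon-carbon bond for two through such a ring? And what does each of the other levels make of it?

For what comes next, energies are given in electronic energy at B3LYP-D3(BJ)/def2-SVP in the gas phase, unless something else is named, and a barrier is counted from the separated molecules. The geometry's own level yields a barrier of 46.1 kcal/mol in electronic energy above the separated molecules at B3LYP-D3(BJ)/def2-SVP in the gas phase. Taking the levels in turn, the single points give a barrier of 52.7 kcal/mol in electronic energy above the separated molecules at B3LYP/def2-SVP//B3LYP-D3(BJ)/def2-SVP in the gas phase. Next comes a barrier of 50.8 kcal/mol in electronic energy above the separated molecules at M06-2X/def2-TZVP//B3LYP-D3(BJ)/def2-SVP in the gas phase. The remaining single points give a barrier of 50.1 kcal/mol in electronic energy above the separated molecules at ωB97M-V/def2-TZVP//B3LYP-D3(BJ)/def2-SVP in the gas phase.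

How large is the distance of each value from that of the geometry's own level, and in which direction does it lie? Beginning with the level that shares the basis set of the optimisation, set against B3LYP-D3(BJ)/def2-SVP, B3LYP/def2-SVP//B3LYP-D3(BJ)/def2-SVP raises the barrier, counted from the separated molecules, by 6.5 kcal/mol, both in electronic energy in the gas phase. Set against B3LYP-D3(BJ)/def2-SVP, M06-2X/def2-TZVP//B3LYP-D3(BJ)/def2-SVP raises the barrier, counted from the separated molecules, by 4.7 kcal/mol, both in electronic energy in the gas phase. Set against B3LYP-D3(BJ)/def2-SVP, ωB97M-V/def2-TZVP//B3LYP-D3(BJ)/def2-SVP raises the barrier, counted from the separated molecules, by 4.0 kcal/mol, both in electronic energy in the gas phase.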